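`C[C:9](=[O:2])[C:1](c1ccco1)=[C:6]=[O:5].[CH:4]#[CH:7]`

A methyl group sits on C9, the carbonyl carbon that holds O2, and a furan ring sits on the neighbouring C1. C1 is doubly bonded to C6, the middle carbon of the ketene, and C6 carries O5. The other molecule is plain acetylene, with hydrogen alone on C4 and C7. The step as drawn is `C[C:9](=[O:2])[C:1](c1ccco1)=[C:6]=[O:5].[CH:4]#[CH:7]>>C[c:9]1[o:2][cH:4][cH:7][c:6](=[O:5])[c:1]1-c1ccco1`.

The step drawn here, read from left to right, is a [4+2] cycloaddition of an alpha-oxoketene with an alkyne to a 4H-pyran-4-one.

Which bonds are new? Two bonds form, O2-C4 and C6-C7. O2 and C6 stand at the two ends of the chain O2, C9, C1, C6, and C4 and C7 are the two alkyne carbons.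

What would one expect from these structures alone? The forecaster reasoned that C6 would be an electrophilic carbon, ready to accept a bond. It reasoned that O2 would be a poor bond former toward an alkyne carbon. The forecaster concluded that C6-C7 should change before O2-C4. The forecaster reasoned that the alkyne would stay quite intact and that the ketene would do little geometric work, so the transition state should be central. The forecaster thought that acetylene would be a reluctant partner with no activating group. It reasoned that the ketene would lose its cumulated conjugation. Those two costs were expected to fix the barrier. The forecaster concluded that the path would run in one stage, since closure of O2 onto C4 should be downhill once C6-C7 had formed.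

Now the calculation. Energies are given in electronic energy at B3LYP-D3(BJ)/def2-SVP in the gas phase, unless something else is named, and a barrier is counted from the complex of the two partners. Bond orders are Wiberg bond orders in the IAO basis.

The atoms to watch are O2, C4, C6 and C7. At 26% of the stretch of the path in which the bonds change the electronic energy at B3LYP-D3(BJ)/def2-SVP in the gas phase is 20.0 kcal/mol above the complex of the two partners, with O2-C4 at 2.24 Å (bond order 0.14), C6-C7 at 2.13 Å (0.27).

Where does the transition state lie? The transition state lies at 31% of the stretch of the path in which the bonds change. The blind forecast that the transition state would be central does not hold: judged by how far the bond changes have come at the transition state, 24% on average (under 40% early, over 60% late), the transition state is early; the per cent of the stretch says where it lies on the way, which is another measure.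

Do C6-C7 and O2-C4 change together or one after the other? At the transition state, C6-C7 is further along than O2-C4. The blind forecast that C6-C7 would change before O2-C4 along the path has the numbers leaning in its favour: they put C6-C7 ahead, though not by enough on every measure for a firm call.

How high is the climb? The calculation gives a 25.5 kcal/mol barrier in electronic energy above the complex of the two partners at ωB97M-V/def2-TZVP//B3LYP-D3(BJ)/def2-SVP in the gas phase. Beside it stands a 20.5 kcal/mol barrier in electronic energy above the complex of the two partners at B3LYP-D3(BJ)/def2-SVP in the gas phase. The blind forecast of 27.0 kcal/mol for the barrier in electronic energy above the complex of the two partners at B3LYP-D3(BJ)/def2-SVP in the gas phase was 6.5 kcal/mol too high.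

And the shape of the path? The blind forecast that the path would run in one stage holds: the path has a single stage.

On the descent, the bonds to look at are again C6-C7 and O2-C4. At 48% of the stretch of the path in which the bonds change the electronic energy at B3LYP-D3(BJ)/def2-SVP in the gas phase is 14.7 kcal/mol above the complex of the two partners, with O2-C4 at 2.05 Å (bond order 0.41), C6-C7 at 1.84 Å (0.61). The point at 48% of that stretch is not the path's end: its energy stands 75.2 kcal/mol above the minimum at the product end of the path. The step has a reaction energy of -60.5 kcal/mol in electronic energy between the minima at the two ends of the path at B3LYP-D3(BJ)/def2-SVP in the gas phase.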